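`C[SiH2:3][CH2:8]/[CH:6]=[CH:9]/c1ccc(F)cc1>>C[SiH2:3][C@H:9](c1ccc(F)cc1)[CH:6]=[CH2:8]`

`C[SiH2:3][CH2:8]/[CH:6]=[CH:9]/CC#N>>C[SiH2:3][C@@H:9](CC#N)[CH:6]=[CH2:8]`

Each of the two reactions drawn here, read from left to right, is a 1,3-silyl shift of an allylsilane.

Swap one group and you go from one reaction to the other: the 4-fluorophenyl member has a benzene ring on C9, with fluorine at the ring position opposite C9, and the cyanomethyl member has a methylene carrying a cyano group on that same atom. The rest of the two molecules is identical. Each reactant has a silicon atom, Si3, that carries one methyl group and two hydrogens and is bonded to the methylene carbon C8; C8 is bonded to C6, and C6 is double-bonded to C9. The bond changes are the same for both members: Si3-C9 forms, Si3-C8 breaks, C8-C6 rises to a double bond and C6-C9 drops to a single bond. The changed group sits right on a reacting atom: C9 is the carbon that gains the bond to silicon. Each product is again an allylsilane: C9 now holds Si3, one hydrogen, the varied group and a vinyl group built from C6 and C8, with C8 as its methylene end. C9 is a stereocentre in both products.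

The barriers are told in electronic energy, all of them at B3LYP-D3(BJ)/def2-SVP; the two barriers have one kind of zero: the reactant at its lowest located minimum; which barrier is the lower is said only for gaps over 1.0 kcal/mol; the energies in both media rest on the geometries optimised in the gas phase.

The barriers in the gas phase are 47.9 kcal/mol for the 4-fluorophenyl member and 49.4 kcal/mol for the cyanomethyl member; the gap is 1.5 kcal/mol, and the lower barrier is the 4-fluorophenyl member's.

In a conductor-like polarizable continuum model of acetonitrile the barrier is 46.8 kcal/mol for the 4-fluorophenyl member and 49.7 kcal/mol for the cyanomethyl member; the 4-fluorophenyl member's is the lower by 2.9 kcal/mol.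

Between the gas phase and the conductor-like model of acetonitrile the two barriers move by -1.1 kcal/mol (the 4-fluorophenyl member) and +0.3 kcal/mol (the cyanomethyl member); the cyanomethyl member's barrier less the 4-fluorophenyl member's makes a gap of +1.5 kcal/mol before the change and of +2.9 kcal/mol after, a move of 1.4 kcal/mol.

With 245 pairs of 186 reactions of this class counted, a barrier's move has a median size of 1.1 kcal/mol, a gap's move one of 0.3 kcal/mol, and eight of ten gaps move by no more than 0.9 kcal/mol; where the gap is called in the gas phase, in 158 pairs, the order holds in the conductor-like model of acetonitrile in 152, turns in none and is too close to call in 6; this pair is among those counted.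

For a further pair of this class, what the gap is in the gas phase serves as the estimate in the conductor-like model of acetonitrile, and 0.9 kcal/mol is what eight of ten keep within; a single barrier is another matter: its median move, 1.1 kcal/mol, is at least twice the gap's, 0.3 kcal/mol; these numbers leave aside how near the continuum model comes to the truth.

This pair's gap moves by 1.4 kcal/mol, beyond the 0.9 kcal/mol that eight of ten keep; and the order stands: the lower barrier is the 4-fluorophenyl member's in the gas phase and in the conductor-like model of acetonitrile.

How often such an estimate holds was counted on some computed cases of the class; for further cases it may hold less often.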